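`CN(C)/C=[C:7]1\[O:5][NH:9]1`

Three atoms carry everything that changes here: C7, O5 and N9, and at the saddle point the reacting atoms form a ring of three. Before any number is asked for, what do the drawn structures say? The reactant `CN(C)/C=[C:7]1\[O:5][NH:9]1` has C7 bonded to both O5 and N9, with O5 and N9 bonded to each other, and C7 also holds the double bond to the carbon that bears the dimethylamino group. In the product `CN(C)C=[C:7]=[NH+:9][O-:5]` that ring is open. C7-O5 breaks. N9-C7 rises to a double bond, so C7 ends with two double bonds in a row, while N9 is drawn with a positive formal charge and O5 with a negative one. No atom leaves the molecule and none joins it; the whole reaction is `CN(C)/C=[C:7]1\[O:5][NH:9]1>>CN(C)C=[C:7]=[NH+:9][O-:5]`.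

What has to be known next? How high is the saddle point above the closed form, and where does the open form lie against it? And a sceptic adds a further question: how far does each answer depend on the level that is asked? One thing needs settling before any energy is quoted, namely the convention: what follows is electronic energy at B3LYP-D3(BJ)/def2-SVP in the gas phase wherever nothing else is named, with each barrier counted from the minimum at the reactant end of the path. The saddle point and the minima on both sides were optimised at that level, and each other level is a single point on those structures.

At the geometry's own level the opening of the ring has a barrier of 45.7 kcal/mol in electronic energy above the minimum at the reactant end of the path at B3LYP-D3(BJ)/def2-SVP in the gas phase. For the open form, the same calculation yields a reaction energy in electronic energy between the minima at the two ends of the path at B3LYP-D3(BJ)/def2-SVP in the gas phase that comes to -2.9 kcal/mol.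

What does the same name without its dispersion term say? It returns a barrier of 45.9 kcal/mol in electronic energy above the minimum at the reactant end of the path at B3LYP/def2-SVP//B3LYP-D3(BJ)/def2-SVP in the gas phase. Set against the starting level, in electronic energy in the gas phase, the change from B3LYP-D3(BJ)/def2-SVP to B3LYP/def2-SVP//B3LYP-D3(BJ)/def2-SVP moves the barrier, counted from the minimum at the reactant end of the path, by 0.2 kcal/mol, which counts as about the same. The two ends of the path are then separated by a reaction energy in electronic energy between the minima at the two ends of the path at B3LYP/def2-SVP//B3LYP-D3(BJ)/def2-SVP in the gas phase that comes to -2.4 kcal/mol.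

Now to the next level by name. Here the computed result is a barrier of 51.9 kcal/mol in electronic energy above the minimum at the reactant end of the path at M06-2X/def2-TZVP//B3LYP-D3(BJ)/def2-SVP in the gas phase. As for the shift, in electronic energy in the gas phase, the change from B3LYP-D3(BJ)/def2-SVP to M06-2X/def2-TZVP//B3LYP-D3(BJ)/def2-SVP raises the barrier, counted from the minimum at the reactant end of the path, by 6.1 kcal/mol. What of the open form here? The single points lead to a reaction energy in electronic energy between the minima at the two ends of the path at M06-2X/def2-TZVP//B3LYP-D3(BJ)/def2-SVP in the gas phase that comes to 6.8 kcal/mol.

One level remains to be asked. For the ring opening it has a barrier of 48.7 kcal/mol in electronic energy above the minimum at the reactant end of the path at ωB97M-V/def2-TZVP//B3LYP-D3(BJ)/def2-SVP in the gas phase. For product against reactant it comes with a reaction energy in electronic energy between the minima at the two ends of the path at ωB97M-V/def2-TZVP//B3LYP-D3(BJ)/def2-SVP in the gas phase that comes to 6.0 kcal/mol. Against the geometry's own level, in electronic energy in the gas phase, the change from B3LYP-D3(BJ)/def2-SVP to ωB97M-V/def2-TZVP//B3LYP-D3(BJ)/def2-SVP raises the barrier, counted from the minimum at the reactant end of the path, by 3.0 kcal/mol.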